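The reactant `C=[C:3]1[C:7](C)=[CH:1]O[CH:6]1C` is a five-membered ring made of one oxygen and four carbons: C1, C7, C3 and C6. C6 is bonded to the ring oxygen, to C3, to a methyl group and to one hydrogen. C3 carries an exocyclic methylene group through a double bond. C7 carries a methyl group and is drawn with a double bond to C1. C1 bears one hydrogen and is bonded to the same ring oxygen as C6. The product `C=[C:3]=[C:7](C)[CH:1]1O[CH:6]1C` keeps both carbon-oxygen bonds and is one molecule. Set beside the reactant, it shows two changes in connectivity. C6-C3 breaks. C6-C1 forms, so the oxygen, C1 and C6 make a three-membered ring. In the drawn structures C3-C7 rises to a double bond, which gives C3 two double bonds, one to the methylene group and one to C7. C7-C1 drops to a single bond. The four reacting atoms C6, C3, C7 and C1 form a ring of four atoms at the saddle point.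

The forecaster reasoned that the oxygen and the methyl group on C6 would stabilise partial positive or radical character on that carbon as its bond to C3 loosened. It reasoned that the breaking bond should therefore be further along than the forming one. The forecaster pictured a stretched transition state, with the old bond expected to be largely broken and the new bond expected to be the longer of the two. The forecaster thought that a shift of an alkyl carbon over a three-carbon frame would be unfavourable as a closed-shell process, so that the barrier should be high.

What does the saddle point look like? In the optimised geometry, C6-C3 at the transition state, 2.45 Å, is longer than C6-C1, 1.95 Å. On the forming bond: the blind forecast of 2.35 Å for C6-C1 at the transition state was 0.40 Å too long. On the breaking bond: the forecast of 2.20 Å for C6-C3 was 0.25 Å too short.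

Lengths alone give no share of a change, and bond orders are the next thing to ask for; the bond orders are of Wiberg's kind, in the IAO basis and the charges are IAO charges, at B3LYP-D3(BJ)/def2-SVP on the data set's geometries. The calculation gives C6-C1 with a bond order of 0.53 at the transition state and C6-C3 with a bond order of 0.25. On how far each has come: C6-C1 has made 55% of its change in bond order, and C6-C3 has made 76% of its change in bond order. On the two changing bonds: the blind forecast that C6-C3 would be further along than C6-C1 at the transition state has the numbers leaning in its favour: they put C6-C3 ahead, though not by enough on every measure for a firm call. The two bonds of the carbon frame appear in the calculation as C3-C7 with a bond order of 1.65 at the transition state and C7-C1 with a bond order of 1.22. Does charge build up on the migrating carbon? The calculation gives a charge of 0.06 e on C6, next to a charge of 0.00 e on C3 and a charge of 0.03 e on C1. On the position of the saddle point between the two sides: the two forming and breaking bonds have made 65% of their change in bond order on average, and this is a late transition state.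

How high is the barrier? A convention comes before the energies: unless something else is named, an energy here is an electronic energy at B3LYP-D3/TZVP in the gas phase, and a barrier is counted from the reactant as the data set optimised it on its own. The RGD1 data set reports no path followed from this saddle point at a DFT level; it assigned the saddle point to this reaction with a trained classifier; the energies, at B3LYP-D3/TZVP, are the set's own, and the bond orders and charges are ours, at B3LYP-D3(BJ)/def2-SVP on the set's geometries. The calculation gives a barrier in electronic energy at B3LYP-D3/TZVP in the gas phase (above the reactant as the data set optimised it on its own) that comes to 95.8 kcal/mol. On the barrier height: the blind forecast of 52.0 kcal/mol for the barrier in electronic energy at B3LYP-D3/TZVP in the gas phase (above the reactant as the data set optimised it on its own) was 43.8 kcal/mol too low. For the two sides, the calculation gives a reaction energy of 37.6 kcal/mol in electronic energy at B3LYP-D3/TZVP in the gas phase (between the molecules of the two sides, each as the data set optimised it on its own). For the back reaction, from the three-membered ring to the five-membered one, the calculation gives a reverse barrier of 58.2 kcal/mol in electronic energy at B3LYP-D3/TZVP in the gas phase (above the product as the data set optimised it on its own).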